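At the transition state of `C[C:9]#[C:7]C.CC(=O)OC[S:5][OH:8]>>CC(=O)OC[S@:5](/[C:7](C)=[CH:9]/C)=[O:8]`, how far has H8 moved from O8 to C9, and does the new C7-S5 bond keep pace with that transfer?

The step drawn here, read from left to right, is a syn addition of a sulfenic acid to an alkyne over five centres, giving the vinyl sulfoxide. Partner A is `C[C:9]#[C:7]C`, which bears C7 and C9, and partner B is `CC(=O)OC[S:5][OH:8]`, which bears H8, S5 and O8. In partner A, C7 and C9 are joined by a triple bond, and each of these carbons carries one methyl group. In partner B, S5 carries O8, which bears H8, and S5 also carries a methylene group whose other bond runs to the oxygen of an acetate ester. Two bonds must form, C9-H8 and C7-S5, and one must break, O8-H8. The triple bond between C7 and C9 is drawn as a double bond in the product, where C9 holds the former H8 and C7 holds S5. O8 stays on S5 and ends as the oxygen of the sulfoxide, with the S5-O8 single bond drawn as a double bond in the product.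

Three matters are open. Does the path pass through an intermediate? Do the three bonds change at one pace, or does one of them run ahead? Which partner gives electrons to the other?

On the intermediate, the path runs in one stage. The optimised structure has C9-H8 at 1.36 Å and C7-S5 at 2.41 Å and O8-H8 at 1.23 Å at the transition state. The reactant end has an O8-H8 distance of 0.98 Å at the reactant end of the path. The product end has a C9-H8 distance of 1.10 Å at the product end of the path and a C7-S5 distance of 1.83 Å.

Distances leave the question of pace open, and bond orders address it. The charges are IAO charges and the bond orders are of Wiberg's kind, in the IAO basis, at B3LYP-D3(BJ)/def2-SVP. O8-H8 has covered 46% of the way to its product bond order at the transition state, and C9-H8 has covered 44% of the way to its product bond order. C7-S5 has covered 42% of the way to its product bond order. O8-H8 and C7-S5 are about equally far along at the transition state, and at the transition state, O8-H8 and C9-H8 are about equally far along. Along the path O8-H8 and C9-H8 change together. The calculation assigns the structure a synchronicity of 0.98 at the transition state. On average the three forming and breaking bonds stand at 44% of their change in bond order at the transition state, and the transition state is central.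

Which atoms move in the mode that crosses the saddle? The optimised structure has a single imaginary frequency of 1161i cm-1. Of the stretching of the three forming and breaking bonds in the imaginary mode, O8-H8 makes up 50%, and of the stretching of the three forming and breaking bonds in the imaginary mode, C9-H8 makes up 49%. Of the stretching of the three forming and breaking bonds in the imaginary mode, C7-S5 makes up 0%.

Which way does charge pass between the partners? Partner B has given up 0.09 e of charge at the transition state, and partner A has taken up 0.09 e of charge at the transition state. The alkyne carbon that receives H8 carries -0.06 e on C9 at the reactant end of the path and -0.17 e on C9 at the transition state.

What remains is the energy of the step. The level is ωB97M-V/def2-TZVP//B3LYP-D3(BJ)/def2-SVP in the gas phase, the energies are given in electronic energy and a barrier is counted from the separated molecules, unless something else is named. For the climb, the calculation gives a 22.2 kcal/mol barrier above the separated molecules, in electronic energy at ωB97M-V/def2-TZVP//B3LYP-D3(BJ)/def2-SVP in the gas phase. What does it cost to bend each partner into shape, and what does their contact return? The 20.3 kcal/mol of electronic energy to distort partner A, the 33.7 kcal/mol of electronic energy to distort partner B and the electronic interaction energy of -38.0 kcal/mol between them add up to the barrier of 16.0 kcal/mol in electronic energy above the separated molecules at B3LYP-D3(BJ)/def2-SVP in the gas phase. Where does the step end? It closes with a reaction energy of -22.5 kcal/mol between the separate, relaxed molecules of the two sides, in electronic energy at ωB97M-V/def2-TZVP//B3LYP-D3(BJ)/def2-SVP in the gas phase.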